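Take the drawing and look at what hangs on the atoms that react: `CC(=O)[N-:2]/[N+:6](C)=[N:1]/C.c1csc([C:4]#[CH:7])c1>>CC(=O)[N:2]1[N:6](C)[N:1](C)[C:4](c2cccs2)=[CH:7]1`. The azimine is a chain of three nitrogens with a group on each atom. N2, at one end, carries an acetyl group and the formal negative charge. N6, in the middle, carries a methyl group and the formal positive charge. N1, at the other end, carries a methyl group and is drawn double-bonded to N6. The alkyne has two different ends. C4 carries a thiophene ring, joined through the ring carbon next to sulfur. C7 is the terminal carbon and carries a single hydrogen. As drawn, from left to right, this step is a 1,3-dipolar cycloaddition of an azimine to an alkyne.

Now the bonds, as I would read them off a scheme. Two bonds form, and each joins an end of the azimine to an end of the alkyne. N1-C4 forms between the methyl-bearing nitrogen and the carbon with the thiophene ring. N2-C7 forms between the acetyl-bearing nitrogen and the carbon with the hydrogen. No bond breaks as drawn. N1-N6 drops to a single bond. The triple bond C4-C7 is drawn as a double bond in the product, with the thiophene ring still on C4 and the hydrogen still on C7. N2 and N6 stay joined by a single line on both sides of the arrow. The formal charges on N2 and N6 are gone, and the product `CC(=O)N1C=C(c2cccs2)N(C)N1C` is drawn neutral at every atom.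

Read around the new ring, the atoms run N2, N6, N1, C4, C7 and back to N2. The acetyl group therefore ends on a ring nitrogen bonded to the hydrogen-bearing carbon, and the methyl group on N1 ends next to the thiophene-bearing C4. The methyl group on N6 stands on the ring nitrogen between N1 and N2. The thiophene ring takes no part, and none of its bonds changes as drawn. The carbonyl of the acetyl group is also drawn the same on both sides. Nothing leaves: the product holds every atom of both partners. At the saddle point the reacting atoms N1, N6, N2, C7 and C4 form a ring of five atoms.

Energies are electronic, at B3LYP-D3(BJ)/def2-SVP in the gas phase, counted from the complex of the two partners; how far a bond has come means the share made of its change in Wiberg bond order between the path's two ends. 16.9 kcal/mol is the barrier, -54.0 kcal/mol the reaction energy. The saddle point has N1-C4 at 2.29 Å (bond order 0.26) and N2-C7 at 2.05 Å (bond order 0.38). 30%: so far, on the mean, the two forming bonds have come at the saddle point; over 158 steps of the class, computed alike, the median is 30%, and the middle eight tenths run from 28% to 32%: this step lies inside that span. Of these steps the half with a reaction energy of -51.5 kcal/mol or under has its saddle points at a median of 29%, the other half at 30%: within a point of each other: in this class the two halves do not part; this step is of the more downhill half. Its class beside two others computed alike, in the order of their median reaction energies; each gives that median and the median of how far the bonds have come at the saddle points: this step's class, 158 steps: -51.5 kcal/mol, 30%; a four-electron ring opening of a 2H-oxete, 209 steps: -27.6 kcal/mol, 48%; a [1,5]-sigmatropic hydrogen shift, 508 steps: -3.4 kcal/mol, 49%. In this step's class the bonds have come within 2 points of the class's median in eight of ten or more of the steps: so much to allow for on a next step of the class.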